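A: Begin with the ring of atoms in which the bonds change. In `O=[N+]([O-])/[CH:6]=[CH:2]\[CH2:9][O:4][CH:5]=[CH2:8]` the chain runs C6, C2, C9, O4, C5, C8, and at the transition state these six reacting atoms form a ring.

B: Which bonds must change to reach `O=[N+]([O-])[C@H:6]([CH2:8][CH:5]=[O:4])[CH:2]=[CH2:9]`?

A: C8-C6 forms and O4-C9 breaks. Around them the drawn double bonds shift. C5-O4 rises to a double bond, and C9-C2 rises to a double bond. C8-C5 drops to a single bond, and C2-C6 drops to a single bond. The nitro group stays on C6 throughout, and the product carries an aldehyde at C5 and a vinyl group made of C2 and C9.

B: Then where is the fork, if every bond is the same?

A: In the shape of the ring at the transition state. One path goes by the name boat, the other by the name chair. Both start from the same reactant and both end at `C=C[C@@H](CC=O)[N+](=O)[O-]`.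

B: That leaves open questions. How far has each of the two key bonds come at each saddle point? How evenly do the six changes proceed? How high is each barrier from the common zero?

A: A word on the measures to begin with: bond orders are Wiberg bond orders in the IAO basis and charges are IAO charges, at B3LYP-D3(BJ)/def2-SVP. Take the boat path. There, at the boat transition state, C8-C6 is less advanced than O4-C9.

B: And how evenly do its bonds change?

A: The boat path shows a synchronicity of 0.67 at the boat transition state.

B: Now the chair path. Which of the two bonds has come further there?

A: In the calculation, at the chair transition state, O4-C9 is further along than C8-C6. The evenness is given by a synchronicity of 0.77 at the chair transition state.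

B: Where along the way from reactant to product do the saddle points lie?

A: On that, the transition state is central in both paths.

B: Then the energies. What is the convention?

A: For all that comes next, energies are given in electronic energy at ωB97M-V/def2-TZVP//B3LYP-D3(BJ)/def2-SVP in the gas phase, unless something else is named, and a barrier is counted from the reactant at its lowest located minimum.

B: Both paths join the same two structures. What does the calculation give for the reaction energy?

A: As computed, the reaction energy in electronic energy between the separate, relaxed molecules of the two sides at ωB97M-V/def2-TZVP//B3LYP-D3(BJ)/def2-SVP in the gas phase on the chair path, -18.2 kcal/mol, and that on the boat path, -18.2 kcal/mol, are about the same.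

B: And the barriers, from the common zero?

A: Here from the chair path to the boat path the barrier in electronic energy above the reactant at its lowest located minimum at ωB97M-V/def2-TZVP//B3LYP-D3(BJ)/def2-SVP in the gas phase goes up by 7.0 kcal/mol, from 35.0 kcal/mol to 42.0 kcal/mol.

B: The verdict?

A: By these barriers, the chair path is favoured over the boat path, of the paths computed.

B: What sets the two transition states apart, then? Start with what they share.

A: The comparison finds that the two paths are about the same in the mean share of their change in bond order that the two forming and breaking bonds have made, the charge on C8, the charge on O4, the charge on C9 and the charge on C6, all at the transition state.

B: And in what do they differ?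

A: Side by side, the synchronicity at the boat transition state, 0.67, is smaller than that at the chair transition state, 0.77.

B: One more question. How do the barriers stand at the level of the geometries themselves?

A: There the barrier in electronic energy above the reactant at its lowest located minimum at B3LYP-D3(BJ)/def2-SVP in the gas phase on the boat path, 35.0 kcal/mol, is higher than that on the chair path, 29.3 kcal/mol.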